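Let us begin with what the forecaster had in front of it: the structures, the bonds that change, the level, the medium and the question, with no number from the calculation. We put the same drawing on the board: `c1cc(C2CC2)c[n:6]c1.C[C:8](=[O:3])[O:4][OH:7]>>c1cc(C2CC2)c[n+:6]([O-:7])c1.C[C:8]([OH:3])=[O:4]`. The step drawn here, read from left to right, is an oxidation of a pyridine at nitrogen to its N-oxide by a peracid. Partner A is `c1c[n:6]cc(C2CC2)c1`, which bears N6, and partner B is `C[C:8](=[O:3])[O:4][OH:7]`, which bears O3, O4, H7, O7 and C8.

Let us read the drawing slowly. N6 is the ring nitrogen, and the ring also carries a cyclopropyl group. In the peracid, C8 bears the methyl group, a double bond to O3 and a single bond to O4. O4 is bonded to O7, and O7 carries H7. Two bonds form, N6-O7 and H7-O3, and two break, O7-H7 and O7-O4. On the right of the arrow, N6 has a positive formal charge and O7 a negative one, while the former H7 now sits on O3. In the drawing, O4-C8 rises to a double bond and C8-O3 drops to a single bond.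

From these structures the forecaster pictured one concerted transfer of O7 to N6, with H7 passing to O3 in the same motion. The forecaster judged the cyclopropyl group to have a small effect on N6. It reasoned that the ring would behave much like a plain pyridine and would be a weak nucleophile. The forecaster thought that the gas phase would offer no solvent stabilization. It reasoned that counting from separated molecules would add an entropic cost. The forecaster concluded that the barrier would carry both costs.

For the saddle point, the forecaster expected N6-O7 to be still rather long and O7-O4 to be clearly stretched. It reasoned that the motion of H7 would lag slightly behind the heavy atoms. The forecaster expected H7 to stay closer to O7, with H7-O3 partly formed. The forecaster concluded that the partly formed N6-O7 bond and the stretched O7-O4 bond would balance, and that the transition state would be central.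

Now, how high is the climb? Unless something else is named, barriers are counted from the separated molecules and given in free energy (low modes after Grimme, 1 M), in the gas phase, at ωB97M-V/def2-TZVP//B3LYP-D3(BJ)/def2-SVP. The electronic surface comes first, with an 11.5 kcal/mol barrier at B3LYP-D3(BJ)/def2-SVP in the gas phase, in electronic energy, above the separated molecules. One set of structures, the saddle point and the minima on both sides as optimised at B3LYP-D3(BJ)/def2-SVP, gives a barrier in free energy (low modes after Grimme, 1 M) above the separated molecules in the gas phase of 22.0 kcal/mol at B3LYP-D3(BJ)/def2-SVP, 36.5 kcal/mol at M06-2X/def2-TZVP, 25.7 kcal/mol at PBE0-D3(BJ)/def2-SVP, 27.4 kcal/mol at PBE0-D3(BJ)/def2-TZVP and 32.7 kcal/mol at ωB97M-V/def2-TZVP. The blind forecast of 27.0 kcal/mol for the barrier in free energy (low modes after Grimme, 1 M) above the separated molecules at ωB97M-V/def2-TZVP//B3LYP-D3(BJ)/def2-SVP in the gas phase was 5.7 kcal/mol too low.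

Across the whole step, the calculation has a -21.2 kcal/mol reaction energy at ωB97M-V/def2-TZVP//B3LYP-D3(BJ)/def2-SVP in the gas phase, in free energy (low modes after Grimme, 1 M), between the separate, relaxed molecules of the two sides.

What does it cost to bring the two molecules into the shape of the saddle point? The electronic distortion energy of partner A at B3LYP-D3(BJ)/def2-SVP in the gas phase, 1.6 kcal/mol, is smaller than that of partner B, 31.3 kcal/mol. Against that stands an electronic interaction energy of -21.5 kcal/mol between the two distorted partners at the transition state at B3LYP-D3(BJ)/def2-SVP in the gas phase.

Let us turn to the geometry, and to the new bond at the ring nitrogen. The optimised structure has an N6-O7 distance of 1.83 Å at the transition state. The forecast of 1.95 Å for N6-O7 was 0.12 Å too long, which counts as a hit.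

Over at the carbonyl oxygen, we find an H7-O3 distance of 1.61 Å. The forecast of 1.45 Å for H7-O3 was 0.16 Å too short.

The peroxide link starts from an O7-O4 distance of 1.43 Å at the reactant end of the path and reaches an O7-O4 distance of 1.88 Å at the transition state. On the hydrogen's side, the path has an O7-H7 distance of 1.01 Å at the reactant end of the path and an O7-H7 distance of 1.01 Å at the transition state.

How far has each bond come? By bond order is meant the Wiberg bond order in the IAO basis, by charge the IAO charge, at B3LYP-D3(BJ)/def2-SVP. The bond order of N6-O7 at the transition state, 0.48, is larger than that of H7-O3, 0.16, and the bond order of O7-H7 at the transition state, 0.70, is larger than that of O7-O4, 0.46. Around C8, the calculation has an O4-C8 bond order of 1.37 at the transition state and a C8-O3 bond order of 1.54. N6-O7 has made 36% of its change in bond order, and H7-O3 has made 24% of its change in bond order. O7-O4 has made 52% of its change in bond order, and O7-H7 has made 0% of its change in bond order. The four forming and breaking bonds have made 28% of their change in bond order on average, and the saddle point has a synchronicity of 0.61 at the transition state. The blind forecast that the transition state would be central does not hold: the saddle point is early.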